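Question: for the reaction `C/[CH:5]=[O+:3]\[C-:6](C)O.O[CH3:7]>>C[CH:5]([O:3][CH:6](C)O)[CH2:7]O`, follow the changing bonds along the computed path and state where the transition state lies and how high the barrier is.

Answer. Read from the drawn structures, the bonds C6-H7 and C5-C7 form, and the bond C7-H7 breaks. The partners are `C/[CH:5]=[O+:3]\[C-:6](C)O` and methanol, `O[CH3:7]`. In the ylide, O3 carries the formal positive charge and stands between C5 and C6. C5 is drawn with a double bond to O3 and bears a methyl group and a hydrogen. C6 carries the formal negative charge, a methyl group and a hydroxyl group. In methanol, C7 is the carbon atom and H7 is one of the hydrogens on it. In the product `C[CH:5]([O:3][CH:6](C)O)[CH2:7]O`, the former H7 is bonded to C6, the hydroxymethyl carbon C7 is bonded to C5, no formal charges remain, and C5-O3 drops to a single bond. The methanol is thus split at one carbon-hydrogen bond, and its two parts end up on the two carbon atoms that flank O3.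

Three questions are open. Does the path run in one stage or in several? Where on the path does the transition state lie? How high is the barrier?

Two conventions are needed for the numbers. On the bonds, by bond order is meant the Wiberg bond order in the IAO basis. On the energies, barriers are counted from the complex of the two partners; unless something else is named they are given in electronic energy, in the gas phase, at B3LYP-D3(BJ)/def2-SVP.

As to the shape of the path, the path has a single stage.

The walk starts near the reactant end, where the things to look at are the position of H7 between C7 and C6 and the distance between the two carbon atoms C5 and C7. In the calculation, at 24% of the stretch of the path in which the bonds change the electronic energy at B3LYP-D3(BJ)/def2-SVP in the gas phase is 18.9 kcal/mol above the complex of the two partners, with C6-H7 at 1.71 Å (bond order 0.15), C5-C7 at 2.68 Å (0.10), C7-H7 at 1.13 Å (0.80).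

The next thing to locate is the top of the energy profile. On the computed path, the transition state comes at 35% of the stretch of the path in which the bonds change. As to its character, judged by how far the bond changes have come, the transition state is early. The saddle point corresponds to a barrier of 23.0 kcal/mol in electronic energy above the complex of the two partners at B3LYP-D3(BJ)/def2-SVP in the gas phase. A single-point energy on the same geometry yields a barrier of 22.1 kcal/mol in electronic energy above the complex of the two partners at ωB97M-V/def2-TZVP//B3LYP-D3(BJ)/def2-SVP in the gas phase.

How far along the path does each of the three bonds reach the midpoint of its change? For the hydrogen and its new partner, C6-H7 is half changed at 36% of the stretch of the path in which the bonds change. For the hydrogen and its old partner, C7-H7 is half changed at 36% of that stretch. For the two carbon atoms, C5-C7 is half changed at 43% of that stretch.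

What remains is the product side of the path. There the points of interest are again which carbon atom holds H7 and what distance still separates C5 and C7. The optimised path shows that at 76% of the stretch of the path in which the bonds change the electronic energy at B3LYP-D3(BJ)/def2-SVP in the gas phase is 11.7 kcal/mol below the complex of the two partners, with C6-H7 at 1.08 Å (bond order 0.89), C5-C7 at 2.23 Å (0.75), C7-H7 at 1.95 Å (0.04).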